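Which bonds have to be made and broken in `FC(F)[C:2]#[N+:5][S-:7].[CH2:8]=[O:6]>>FC(F)[C:2]1=[N:5][S:7][O:6][CH2:8]1`, and what barrier does this step have? As drawn, from left to right, this step is a 1,3-dipolar cycloaddition of a nitrile sulfide to a carbonyl group. This way round is one of two ways in which these two partners could add; calculation alone does not settle which way such partners take in an experiment. Two bonds form: C2-C8 joins the nitrile carbon to the carbon of formaldehyde, and S7-O6 joins the terminal sulfur to the carbonyl oxygen. C2-N5, a triple bond in the nitrile sulfide, is a double bond in the product, and C8-O6 drops to a single bond. The nitrile sulfide is a chain of C2, N5 and S7, with a formal positive charge on N5 and a formal negative charge on S7. C2 carries a difluoromethyl group, and C8 carries two hydrogens. The product is an uncharged five-membered ring of C2, N5, S7, O6 and C8. As its zero a barrier has the separated molecules; the structures are the gas-phase ones throughout, and a solvent model is laid on them in single-point calculations; all barriers rest on electronic energies from B3LYP-D3(BJ)/def2-SVP. From the gas phase to a conductor-like polarizable continuum model of toluene this step's barrier goes from 6.5 kcal/mol to 7.4 kcal/mol, a shift of +0.9 kcal/mol with the change of medium. Taking the 52 counted steps of the class together, eight of ten shifts lie from +1.2 kcal/mol to +2.7 kcal/mol, around a median of +1.9 kcal/mol; this step does not belong to those counted and lies below that span; the remark given above for this step is of the kind for which most steps were kept out of such counts. When a further step of the class is taken up, the estimate of the barrier in the conductor-like model of toluene is the value in the gas phase plus 1.9 kcal/mol, the margin being 0.8 kcal/mol, the farthest that the span runs from its median; the margin speaks of the shift alone and leaves open whether the continuum model is right. On the present step 6.5 kcal/mol plus 1.9 kcal/mol comes out at 8.4 kcal/mol; the barrier computed in the conductor-like model of toluene is 7.4 kcal/mol, and that leaves 1.0 kcal/mol, outside the margin; the barrier in the gas phase, left as it is, lies 0.9 kcal/mol from the value computed in the conductor-like model of toluene: nearer than the rule's estimate.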